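`CC(C)(C)O[C:3]1=[CH:6][O:4][C@H:2]1C`

The bonds to be made and broken, among C2, C3, C6 and O4, stand in the reaction as drawn: `CC(C)(C)O[C:3]1=[CH:6][O:4][C@H:2]1C>>CC(C)(C)O/[C:3](=[CH:2]\C)[CH:6]=[O:4]`. As drawn, from left to right, this step is a four-electron ring opening of a 2H-oxete. The reactant is an oxete, a four-membered ring of three carbons and one oxygen with a carbon-carbon double bond in it. In the labelled drawing, C3 and C6 share that double bond, C6 is joined to O4, O4 to C2, and C2 to C3. C3 carries a tert-butoxy group through its oxygen, C6 carries one hydrogen, and C2 carries one hydrogen and a methyl group and is a stereocentre. The product is an open chain, an unsaturated aldehyde in which C6 is the carbonyl carbon and O4 its oxygen. O4-C2 breaks, and it is the one bond drawn as gone; no pair of atoms is bonded in the product that was apart in the reactant. O4-C6 rises to a double bond, C3-C2 rises to a double bond, and C6-C3 drops to a single bond. The new double bond between C3 and C2 is drawn with the methyl group and the tert-butoxy group on the same side, and C2 is no longer a stereocentre. Each reaction energy is taken between the reactant and the product, each at its lowest located minimum; the two levels differ in how the energy is computed, not in the structures: the geometries are those of B3LYP-D3(BJ)/def2-SVP; the comparison is of electronic energies in the gas phase. At B3LYP-D3(BJ)/def2-SVP this step's reaction energy is -30.1 kcal/mol; at ωB97M-V/def2-TZVP it is -26.7 kcal/mol: a shift of +3.4 kcal/mol. Among the 319 steps counted for this class, the shift has a median of +4.3 kcal/mol, eight of ten from +2.6 kcal/mol to +5.8 kcal/mol; this step is among those counted and lies inside that span. As to a further step of the class, add 4.3 kcal/mol to the value at B3LYP-D3(BJ)/def2-SVP, and the result estimates that step's reaction energy at ωB97M-V/def2-TZVP, give or take 1.7 kcal/mol, that span's farthest reach from its median; such a margin covers the move from one level to the other and says nothing of the error left at the second. On this step: -30.1 kcal/mol plus 4.3 kcal/mol gives -25.8 kcal/mol, against -26.7 kcal/mol at ωB97M-V/def2-TZVP; the difference, 0.9 kcal/mol, is inside the margin.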